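The bonds to be broken and remade carry their atom labels in `COC[C@H:7]1[O:2][O:9][O:6][C@@H:8]1C>>C/[CH:8]=[O+:6]/[O-:9].COC[CH:7]=[O:2]`. As drawn, from left to right, this step is a cycloreversion of a primary ozonide to a carbonyl oxide and a carbonyl compound.

The reactant `COC[C@H:7]1[O:2][O:9][O:6][C@@H:8]1C` is a single neutral molecule built around a five-membered ring, and the ring runs C7, O2, O9, O6, C8 and back to C7. Three oxygen atoms stand in a row, O2, O9 and O6, joined by single bonds, with O9 in the middle, O2 on C7 and O6 on C8. The two ring carbons are bonded to each other, and each of them carries one hydrogen and one side chain. C7 bears a methoxymethyl group, whose ether oxygen stands two bonds away from C7. C8 bears a methyl group. Both ring carbons are drawn as stereocentres.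

Two bonds break in this step. C8-C7 breaks, and this is the one carbon-carbon bond of the ring. O9-O2 breaks as well, and this is the bond between the middle oxygen and the oxygen on C7. C8-O6 rises to a double bond, and O2-C7 rises to a double bond. O9 stays on O6, and the side chains keep all their bonds.

Two molecules now stand where the ring stood. In the aldehyde `COC[CH:7]=[O:2]`, C7 bears a double bond to O2, its hydrogen and the methoxymethyl group. In the carbonyl oxide `C/[CH:8]=[O+:6]/[O-:9]`, C8 bears a double bond to O6, its hydrogen and the methyl group, while O6 carries a formal positive charge and O9, bonded to O6 alone, a formal negative charge.

Both barriers count from the reactant at its lowest located minimum, at B3LYP-D3(BJ)/def2-SVP in the gas phase, with geometries and harmonic frequencies of that level; in this class one molecule passes through the saddle point. Vibrations keep half a quantum each even at absolute zero: the zero-point energy; its change on the way to the saddle point goes into the barrier. 15.8 kcal/mol in electronic energy, 13.7 kcal/mol with zero-point energy: a correction of -2.1 kcal/mol. Over 32 counted reactions of the class: a median of -2.0 kcal/mol, -2.3 kcal/mol to -1.8 kcal/mol for four in five. What to try on a further reaction of the class: take off 2.0 kcal/mol, allow a margin of 0.3 kcal/mol; at least four cases in five stayed inside that. For this reaction the median correction gives 13.8 kcal/mol, the computed barrier 13.7 kcal/mol: a gap of 0.1 kcal/mol, inside the margin.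

How often such an estimate holds was counted on some computed cases of the class; for further cases it may hold less often.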